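`C[N:4]([C:1](C1CC1)=[O:8])[Si:2](C)(C)C`

As drawn, the nitrogen N4 carries three groups: a methyl group, a trimethylsilyl group bound through Si2, and the carbonyl carbon C1. C1 in turn holds the doubly bonded oxygen O8 and a cyclopropyl ring. The atoms Si2, N4, C1 and O8 thus form a chain, with the silicon at one end and the oxygen at the other. The reaction is `C[N:4]([C:1](C1CC1)=[O:8])[Si:2](C)(C)C>>C/[N:4]=[C:1](\C1CC1)[O:8][Si:2](C)(C)C`. On the right, Si2 stands on O8, and N4 keeps its methyl group and is doubly bonded to C1. The step drawn here, read from left to right, is a 1,3-shift of a silyl group from nitrogen to oxygen. Reading the two sides against each other, Si2-O8 forms, Si2-N4 breaks, N4-C1 rises to a double bond and C1-O8 drops to a single bond.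

How high is the barrier between the two ends? And how far does that number move with the kind of energy and with the method applied to the same geometries? Energies are given in electronic energy at ωB97M-V/def2-TZVP//B3LYP-D3(BJ)/def2-SVP in the gas phase, unless something else is named, and a barrier is counted from the reactant at its lowest located minimum. For this step the calculation finds a barrier in electronic energy above the reactant at its lowest located minimum at ωB97M-V/def2-TZVP//B3LYP-D3(BJ)/def2-SVP in the gas phase that comes to 15.4 kcal/mol.

The bare electronic energy is the starting point, and vibrational terms enter next. The zero-point term brings a barrier in electronic energy with zero-point energy above the reactant at its lowest located minimum at ωB97M-V/def2-TZVP//B3LYP-D3(BJ)/def2-SVP in the gas phase that comes to 14.6 kcal/mol. Then comes a barrier in enthalpy above the reactant at its lowest located minimum at ωB97M-V/def2-TZVP//B3LYP-D3(BJ)/def2-SVP in the gas phase that comes to 14.3 kcal/mol. The geometry's own method offers a second view of this kind of energy. Going from electronic energy to enthalpy at B3LYP-D3(BJ)/def2-SVP in the gas phase lowers the barrier, counted from the reactant at its lowest located minimum, by 1.1 kcal/mol. The next kind of energy gives a barrier in free energy (harmonic, 1 atm) above the reactant at its lowest located minimum at ωB97M-V/def2-TZVP//B3LYP-D3(BJ)/def2-SVP in the gas phase that comes to 15.0 kcal/mol. Grimme's handling of the low modes gives a barrier in free energy (low modes after Grimme, 1 atm) above the reactant at its lowest located minimum at ωB97M-V/def2-TZVP//B3LYP-D3(BJ)/def2-SVP in the gas phase that comes to 14.8 kcal/mol.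

A standard state is the reference pressure, or the reference concentration of a dissolved species, to which a free energy is referred. Changing that reference in the harmonic treatment gives a barrier in free energy (harmonic, 1 M) above the reactant at its lowest located minimum at ωB97M-V/def2-TZVP//B3LYP-D3(BJ)/def2-SVP in the gas phase that comes to 15.0 kcal/mol. With Grimme's low modes, the calculation arrives at a barrier in free energy (low modes after Grimme, 1 M) above the reactant at its lowest located minimum at ωB97M-V/def2-TZVP//B3LYP-D3(BJ)/def2-SVP in the gas phase that comes to 14.8 kcal/mol. On the geometry's own method, the comparison runs as follows. Going from electronic energy to free energy (low modes after Grimme, 1 M) at B3LYP-D3(BJ)/def2-SVP in the gas phase moves the barrier, counted from the reactant at its lowest located minimum, by 0.6 kcal/mol, which counts as about the same.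

The structures now stay fixed, and only the method for the electronic energy changes. With the saddle point and the minima on both sides kept as optimised at B3LYP-D3(BJ)/def2-SVP, the barrier in electronic energy above the reactant at its lowest located minimum in the gas phase comes to 17.2 kcal/mol at B3LYP-D3(BJ)/def2-SVP, 18.5 kcal/mol at M06-2X/6-311+G(d,p), 16.0 kcal/mol at PBE0-D3(BJ)/def2-SVP, 18.6 kcal/mol at ωB97X-D/6-311+G(d,p) and 15.4 kcal/mol at ωB97M-V/def2-TZVP. Each of these methods can then be set against the one that supplied the geometries. Taking them in turn, in electronic energy in the gas phase, the change from B3LYP-D3(BJ)/def2-SVP to M06-2X/6-311+G(d,p)//B3LYP-D3(BJ)/def2-SVP raises the barrier, counted from the reactant at its lowest located minimum, by 1.3 kcal/mol. In the next comparison, in electronic energy in the gas phase, the change from B3LYP-D3(BJ)/def2-SVP to PBE0-D3(BJ)/def2-SVP//B3LYP-D3(BJ)/def2-SVP lowers the barrier, counted from the reactant at its lowest located minimum, by 1.2 kcal/mol. In the remaining one, in electronic energy in the gas phase, the change from B3LYP-D3(BJ)/def2-SVP to ωB97X-D/6-311+G(d,p)//B3LYP-D3(BJ)/def2-SVP raises the barrier, counted from the reactant at its lowest located minimum, by 1.4 kcal/mol.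

What is left is the place where the step leads, the minimum on the product side. The step shows a 4.6 kcal/mol reaction energy in electronic energy between the minima at the two ends of the path at B3LYP-D3(BJ)/def2-SVP in the gas phase. It also shows a 3.4 kcal/mol reaction energy in electronic energy between the minima at the two ends of the path at ωB97M-V/def2-TZVP//B3LYP-D3(BJ)/def2-SVP in the gas phase.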